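Notes to self on the addition of `[H]/N=C\N(C)O` to ethylene, `C=C`. The full labelled reaction is `[CH2:5]=[CH2:3].[H]/N=[CH:1]\[N:8](C)[OH:9]>>[H]/N=[CH:1]\[N+:8](C)([O-:9])[CH2:3][CH3:5]`.

What sits where, as drawn. N8 carries three things: a methyl group, the hydroxyl oxygen O9 and the imine carbon C1. O9 carries H9. C1 is double-bonded to an imine nitrogen that has its own hydrogen. The alkene is bare, two methylene ends, C3 and C5, nothing else on either. In the product `[H]/N=[CH:1]\[N+:8](C)([O-:9])[CH2:3][CH3:5]` N8 has four substituents and a formal positive charge, O9 a formal negative charge, and the former alkene is an ethyl group on N8.

Bond bookkeeping. N8-C3 forms. H9-C5 forms. O9-H9 breaks. C3-C5 drops to a single bond. The atoms involved are O9, N8, C3, C5 and H9, each joined to the next either at the start or at the end.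

What one would expect from the structures alone. The forecaster reasoned that the hydrogen transfer and the nitrogen attack are coupled through the same cycle of atoms, and it reasoned that neither change alone would leave a stable fragment. The path should therefore run in one stage, with no intermediate. On the height of the climb, the forecaster argued that the imine group on N8 draws on the nitrogen lone pair and would make it a poorer nucleophile. It reasoned as well that ethylene has no polarising group to help at either carbon. The charge-separated product was expected to be paid for only by the new sigma bonds set against the lost pi bond. For the hydrogen, the forecaster thought that the bond to oxygen must stretch before the bond to the distant carbon can establish itself, so the break should come before the new bond to carbon. The energy change was expected to be small and the bonds partly made at the top, so the transition state should be central.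

Conventions before any number: energies are given in electronic energy at B3LYP-D3(BJ)/def2-SVP in the gas phase, unless something else is named, and a barrier is counted from the complex of the two partners. Also, the bond orders are of Wiberg's kind, in the IAO basis.

Now the walk along the path. Start at the reactant end and look at where H9 stands between O9 and C5, and at the gap from N8 to C3: 1% into the stretch of the path in which the bonds change, the electronic energy at B3LYP-D3(BJ)/def2-SVP in the gas phase stands at 4.3 kcal/mol above the complex of the two partners; N8-C3 is 2.53 Å long (bond order 0.06), H9-C5 is 1.91 Å long (0.07), O9-H9 is 0.99 Å long (0.78).

Next thing to check is the top. The calculation finds a barrier of 20.7 kcal/mol in electronic energy above the complex of the two partners at B3LYP-D3(BJ)/def2-SVP in the gas phase. A second look on the same geometries gives a barrier of 26.9 kcal/mol in electronic energy above the complex of the two partners at ωB97M-V/def2-TZVP//B3LYP-D3(BJ)/def2-SVP in the gas phase. Against these, the blind forecast of 30.0 kcal/mol for the barrier in electronic energy above the complex of the two partners at B3LYP-D3(BJ)/def2-SVP in the gas phase was 9.3 kcal/mol too high.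

Where on the path is the top? The transition state comes at 41% of the stretch of the path in which the bonds change. On its position, the blind forecast that the transition state would be central holds: judged by how far the bond changes have come, the transition state is central.

Then the hydrogen: which of its two bonds moves when? The forecast that O9-H9 would change before H9-C5 along the path does not hold: along the path O9-H9 and H9-C5 change together.

Past the top, look again at the same three distances, this time with an eye on N8 and C3: 74% into the stretch of the path in which the bonds change, the electronic energy at B3LYP-D3(BJ)/def2-SVP in the gas phase stands at 11.0 kcal/mol above the complex of the two partners; N8-C3 is 1.73 Å long (bond order 0.74), H9-C5 is 1.12 Å long (0.86), O9-H9 is 1.85 Å long (0.08).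

Last question, whether there is any pause on the way. The blind forecast that the path would run in one stage holds: along the path the bonds change in one stage.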